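The groups around the reacting atoms can be read off the drawing, `C/[N+:9]([CH2-:8])=[CH:3]/[C:2](C)=O.C/[CH:7]=[CH:5]/C(F)(F)F>>C[N:9]1[CH2:8][C@@H:7](C)[C@H:5](C(F)(F)F)[C@@H:3]1[C:2](C)=O`. In `[CH2-:8]/[N+:9](C)=[CH:3]\[C:2](C)=O`, N9 carries a methyl group and stands between C8, a methylene end, and C3, which bears the acetyl group through C2. In `C/[CH:7]=[CH:5]/C(F)(F)F`, C5 bears the trifluoromethyl group and C7 a methyl group. As drawn, from left to right, this step is a 1,3-dipolar cycloaddition of an azomethine ylide to an alkene. The new bonds are C3-C5 and C8-C7, and C5-C7 and C3-N9 drop to single bonds. The product `CC(=O)[C@H]1[C@@H](C(F)(F)F)[C@H](C)CN1C` holds a five-membered ring. The transition state discussed is endo, with the acetyl carbonyl group s-cis to the reacting C3-N9 double bond. Endo and exo go by the alkene's methyl group here, and not by its trifluoromethyl group.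

The forecaster expected conjugation with the acetyl group to stabilise the ylide. The two substituents on the alkene were expected to add to the barrier. The forecaster thought that a trifluoromethyl group would activate the alkene less than a carbonyl group would. The forecaster reasoned that losing the charge-separated ylide should release energy, and that the stabilised ylide would temper that release.

The level is ωB97M-V/def2-TZVP//B3LYP-D3(BJ)/def2-SVP in the gas phase, the energies are given in electronic energy and a barrier is counted from the separated molecules, unless something else is named. For the climb to the saddle point the calculation finds a barrier that comes to 7.6 kcal/mol above the separated molecules, in electronic energy at ωB97M-V/def2-TZVP//B3LYP-D3(BJ)/def2-SVP in the gas phase. The blind forecast of 10.0 kcal/mol for the barrier in electronic energy above the separated molecules at ωB97M-V/def2-TZVP//B3LYP-D3(BJ)/def2-SVP in the gas phase turned out 2.4 kcal/mol too high.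

That figure depends on the starting point of the count. The two partners can also meet in a complex, and from that minimum the calculation counts a barrier that comes to 14.5 kcal/mol above the complex of the two partners, in electronic energy at ωB97M-V/def2-TZVP//B3LYP-D3(BJ)/def2-SVP in the gas phase. The two zeros can also be compared at the level of the geometries. Counted from the complex of the two partners the barrier in electronic energy at B3LYP-D3(BJ)/def2-SVP in the gas phase is 10.0 kcal/mol higher than counted from the separated molecules. Keep basis-set superposition in mind: with a double-zeta basis, partners that sit close use each other's basis functions, so the complex and the saddle point both come out a few kcal/mol too low relative to the separated molecules.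

The next question concerns the level of theory, with the structures left untouched. With the saddle point and the minima on both sides kept as optimised at B3LYP-D3(BJ)/def2-SVP, the barrier in electronic energy above the separated molecules in the gas phase comes to 2.1 kcal/mol at B3LYP-D3(BJ)/def2-SVP, 5.2 kcal/mol at M06-2X/6-311+G(d,p), 6.3 kcal/mol at PBE0-D3(BJ)/def2-TZVP, 4.4 kcal/mol at ωB97X-D/def2-SVP and 7.6 kcal/mol at ωB97M-V/def2-TZVP. Set against the starting value, from B3LYP-D3(BJ)/def2-SVP to M06-2X/6-311+G(d,p)//B3LYP-D3(BJ)/def2-SVP the barrier, counted from the separated molecules, rises by 3.1 kcal/mol; both barriers are in electronic energy in the gas phase. Likewise, from B3LYP-D3(BJ)/def2-SVP to PBE0-D3(BJ)/def2-TZVP//B3LYP-D3(BJ)/def2-SVP the barrier, counted from the separated molecules, rises by 4.2 kcal/mol; both barriers are in electronic energy in the gas phase. The third comparison is of the same form: from B3LYP-D3(BJ)/def2-SVP to ωB97X-D/def2-SVP//B3LYP-D3(BJ)/def2-SVP the barrier, counted from the separated molecules, rises by 2.3 kcal/mol; both barriers are in electronic energy in the gas phase.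

Solvent enters last. For acetonitrile, going from the gas phase to a conductor-like polarizable continuum model of acetonitrile at B3LYP-D3(BJ)/def2-SVP, in electronic energy, raises the barrier, counted from the separated molecules, by 1.7 kcal/mol. The second model gives its own figure: going from the gas phase to the SMD (solvation model based on density) continuum model of acetonitrile at B3LYP-D3(BJ)/def2-SVP, in electronic energy, raises the barrier, counted from the separated molecules, by 1.2 kcal/mol. For toluene, going from the gas phase to a conductor-like polarizable continuum model of toluene at B3LYP-D3(BJ)/def2-SVP, in electronic energy, moves the barrier, counted from the separated molecules, by 1.0 kcal/mol: the two values count as about the same. Beside it stands the second model: going from the gas phase to the SMD (solvation model based on density) continuum model of toluene at B3LYP-D3(BJ)/def2-SVP, in electronic energy, raises the barrier, counted from the separated molecules, by 1.3 kcal/mol.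

The step leads to the pyrrolidine ring of the product. The path ends with a reaction energy of -45.2 kcal/mol between the minima at the two ends of the path, in electronic energy at ωB97M-V/def2-TZVP//B3LYP-D3(BJ)/def2-SVP in the gas phase. The geometry's own method has a reaction energy of -38.5 kcal/mol between the minima at the two ends of the path, in electronic energy at B3LYP-D3(BJ)/def2-SVP in the gas phase. The separated species show a reaction energy of -55.5 kcal/mol between the separate, relaxed molecules of the two sides, in electronic energy at ωB97M-V/def2-TZVP//B3LYP-D3(BJ)/def2-SVP in the gas phase. The blind forecast of -42.0 kcal/mol for the reaction energy in electronic energy between the separate, relaxed molecules of the two sides at ωB97M-V/def2-TZVP//B3LYP-D3(BJ)/def2-SVP in the gas phase turned out 13.5 kcal/mol too high.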